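Two molecules of formamidine meet here, each a carbon that carries one hydrogen, an imine nitrogen and an amino group; they differ in the geometry drawn at the carbon-nitrogen double bond.

`[H]/[N:1]=[CH:3]\N.[H]/N=[CH:10]/[NH2:7]>>[NH2+]=[C-:3][NH2:1].[H][H].N=[C:10]=[NH:7]`

H3-H10 and H7-N1 form, while H3-C3, C10-H10 and N7-H7 break. The products as drawn are dihydrogen, a diaminocarbene written with separated formal charges, and carbodiimide. For the reacting atoms the calculation finds a ring of seven atoms at the transition state, and at either end of the path the molecules lie side by side in one complex.

In e, and in the order reactant end of the path, transition state, product end, the named atoms bear these IAO charges, at B3LYP-D3(BJ)/def2-SVP: C3 0.15, 0.06, -0.06; H3 0.14, 0.11, 0.01; H10 0.09, -0.18, -0.02; C10 0.14, 0.33, 0.31; N7 -0.50, -0.56, -0.51; H7 0.27, 0.29, 0.28; N1 -0.50, -0.40, -0.40.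

H10 is the hydrogen on the carbon of the second formamidine, and it ends up in the dihydrogen molecule; H10 is more negative at the transition state than at either end of the path: by 0.27 e than at the reactant end, by 0.16 e than at the product end. C10 is the carbon that H10 leaves, flanked by the amino nitrogen N7 and an imine nitrogen; among the named atoms C10 has become more positive by 0.19 e on the way to the transition state, more than any other.

The Wiberg bond orders (IAO basis, at B3LYP-D3(BJ)/def2-SVP) of the bonds that change, again at the reactant end of the path, the transition state and the product end: H3-H10 0.00, 0.52, 0.99; H7-N1 0.08, 0.77, 0.89; H3-C3 0.91, 0.37, 0.01; C10-H10 0.92, 0.26, 0.00; N7-H7 0.83, 0.12, 0.01; C3-N1 1.79, 1.52, 1.45; N7-C10 1.23, 1.70, 1.87. As drawn, the bond from C3 to its unlabelled nitrogen also changes, from single to double.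

H7 starts on the amino nitrogen N7 and ends on the imine nitrogen N1 of the other molecule, whereas H3 and H10 are the two hydrogens on carbon; among the bonds that form or break the one furthest along at the transition state is N7-H7, which breaks, at 86% of its change in bond order; the one least far along is H3-H10, which forms, at 52%.

A synchronicity of 1 would mean that the bonds that form or break (H3-H10, H7-N1, H3-C3, C10-H10 and N7-H7) have all gone through the same share of their change in bond order at the transition state; it is 0.89, and the bonds that only change their order are not counted in it.

Added up over the changing bonds that end at one atom, the Wiberg orders at the reactant end of the path, at the transition state and at the product end come to: H10 (H3-H10 and C10-H10): 0.92, 0.78, 0.99, lowest at the transition state; C10 (C10-H10 and N7-C10): 2.15, 1.96, 1.87, at the transition state neither lowest nor highest by as much as 0.10.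

Lowest at the transition state, by 0.10 or more against both ends, in 95, neither lowest nor highest by that much in 5, highest in 0: that is how the sum of the orders of an atom's changing bonds stands in every 100 named atoms, in the steps computed for this set as this one was, that have two or more such bonds and are more negative at the transition state than at either end of the path; H10 is among the 95 with the lowest sum at the transition state.

For this reaction between the two amidine units, in which three hydrogens move, the computed result is a barrier in electronic energy above the separated molecules at ωB97M-V/def2-TZVP//B3LYP-D3(BJ)/def2-SVP in the gas phase that comes to 77.4 kcal/mol.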